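`CC(=O)O/[CH:4]=[CH:3]/[C:1](C)=[CH2:8].N#C[C:5]#[CH:2]>>CC(=O)O[C@H:4]1[CH:3]=[C:1](C)[CH2:8][C:5](C#N)=[CH:2]1`

`CS/[CH:4]=[CH:3]/[C:1](C)=[CH2:8].N#C[C:5]#[CH:2]>>CS[C@H:4]1[CH:3]=[C:1](C)[CH2:8][C:5](C#N)=[CH:2]1`

One class holds both reactions shown: taken from left to right as drawn, either one is a Diels-Alder reaction with an alkyne as the dienophile.

The single change between the two structures is the group on C4: an acetoxy group, bound through its oxygen, in the acetoxy member and a methylthio group, bound through its sulfur, in the methylthio member. On the left-hand side of each reaction stand two molecules. One is a diene whose four-carbon chain runs C8, C1, C3, C4, with double bonds C8-C1 and C3-C4, a methyl group on C1 and the varied group on the chain end C4. The other is an alkyne with the triple bond C5-C2 and a cyano group on C5. On the right-hand side stands one molecule, built on a six-membered ring of C4, C3, C1, C8, C5 and C2. C8-C5 forms and C4-C2 forms, two bonds that the left-hand side lacks. C8-C1 drops to a single bond, C3-C4 drops to a single bond, C1-C3 rises to a double bond, and the triple bond C5-C2 is a double bond on the right-hand side. The varied group sits directly on C4, one of the atoms whose bonds change, on both sides: on the left-hand side C4 is a doubly bonded chain end, and on the right-hand side it is a ring carbon bonded to C3 and C2.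

Only the kind of energy changes; level and medium stay B3LYP-D3(BJ)/def2-SVP and the gas phase; the structures of reactants and products were optimised once, at B3LYP-D3(BJ)/def2-SVP, and their harmonic frequencies come from that level too; reaction energies are ranked with their signs, the more negative being the lower, and not ranked at 1.0 kcal/mol or less apart; for both members the reaction energy is taken between the separate, relaxed molecules of the two sides, right-hand side less left-hand side; the conditions behind a free energy are an ideal gas at 1 atm for each molecule, and 298.15 K; two molecules end as one in both reactions: translation and rotation are given up for vibration, a loss of entropy that the free energy counts and the electronic energy does not.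

In electronic energy, -66.0 kcal/mol is computed as the reaction energy of the acetoxy member, -69.6 kcal/mol as that of the methylthio member; the methylthio member's reaction energy is the lower of the two, by 3.6 kcal/mol.

The acetoxy member has a reaction energy of -49.6 kcal/mol in free energy, the methylthio member one of -52.1 kcal/mol: a difference of 2.5 kcal/mol, and the methylthio member lies lower.

The difference, the methylthio member's reaction energy less the acetoxy member's, is itself a reaction energy: that of a formal exchange, the methylthio member's reaction run forwards and the acetoxy member's run backwards.

Between electronic energy and free energy the shifts in reaction energy are +16.4 kcal/mol for the acetoxy member, +17.5 kcal/mol for the methylthio member; the difference reads -3.6 kcal/mol in electronic energy and -2.5 kcal/mol in free energy and so changes by 1.1 kcal/mol.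

Within the class (67 counted pairs from 89 reactions), signs aside, the median is 16.5 kcal/mol for a reaction energy's shift and 0.4 kcal/mol for a difference's change, and 0.6 kcal/mol bounds the change in eight pairs out of ten; a lower member is named in electronic energy in 53 pairs; in free energy that member stays lower in 51, gives way in none, and the call is too close in 2; this pair was itself counted.

Looking ahead to the next pair of this class, the difference in electronic energy is kept as the estimate in free energy, with 0.6 kcal/mol either way covering eight cases out of ten; the ranking is kept in 51 of 53 ranked pairs; the 0.4 kcal/mol of a difference compares with 16.5 kcal/mol for a reaction energy on its own: at least double; whether the harmonic treatment is right in itself, these counts do not say.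

Carried over unchanged, this pair's difference would be off by 1.1 kcal/mol, outside the 0.6 kcal/mol allowed; and the methylthio member keeps the lower reaction energy from electronic energy to free energy.

How often such an estimate holds was counted on some computed cases of the class; for further cases it may hold less often.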